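Which bonds have to be made and broken in `N[CH:3]([CH:2]=[O:7])[C:6](=O)O>>N/[CH:3]=[CH:2]/[O:7][C:6](=O)O`, and how large is the barrier of this step, with what margin for a further step of its class?

C6-O7 has to be made and C3-C6 has to be broken. A class here gathers steps in which the same bonds change; in this step a carbon-oxygen bond forms, a carbon-carbon bond breaks, a carbon-carbon single bond becomes a double bond and a carbon-oxygen double bond becomes a single bond; its fellow members are steps that start from one molecule, from two public data sets, recomputed here. In the steps of one class the same bonds change and the same ones share an atom; the members have at most 10 non-hydrogen atoms.

The reactant is an open chain of three carbons. C3 stands in the middle and bears an amino group and one hydrogen. C2, at one end, is an aldehyde carbon with one hydrogen and a double bond to O7. C6, at the other end, is the carbon of a carboxylic acid group, with a carbonyl oxygen and a hydroxyl group. C2 and C6 are both joined to C3, which places O7 three bonds from C6. In the step, C3-C6 breaks and C6-O7 forms: C6 changes its partner from C3 to O7. C3-C2 rises to a double bond and C2-O7 drops to a single bond. At the saddle point the reacting atoms C3, C2, O7 and C6 form a ring of four atoms. The product is a monoester of carbonic acid, new in its carbon-carbon double bond and in O7 as the bridge between C2 and C6. C3 now bears the amino group and one hydrogen, C2 bears O7 and one hydrogen, with O7 trans to the amino group as drawn, and C6 bears O7, the carbonyl oxygen and the hydroxyl group.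

Both barriers count from the minimum at the reactant end of the path, at B3LYP-D3(BJ)/def2-SVP, with geometries and harmonic frequencies of that level, as an ideal gas at 298.15 K and 1 atm; in this class one molecule passes through the saddle point. Three terms lead from the electronic barrier to the free energy of activation: zero-point energy, thermal enthalpy, and minus the temperature times the entropy, each as a change. In electronic energy the barrier is 61.1 kcal/mol, in free energy 59.2 kcal/mol: this step's correction comes to -1.9 kcal/mol. Over 244 counted steps of the class: a median correction of -1.8 kcal/mol, -3.2 kcal/mol to -0.4 kcal/mol for four in five; this step's correction lies inside that range. On a further step of the class take 1.8 kcal/mol off the electronic barrier and keep a margin of 1.4 kcal/mol: that held in at least four of five counted steps. For this step the median correction gives 59.3 kcal/mol, the computed barrier 59.2 kcal/mol: a gap of 0.1 kcal/mol, inside the margin.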